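Bonds to track in `CC(=O)N(C)[C@@H]1C[C@@H:1]2[C:2](=O)[O:4][C@H:8]1[CH:3]=[CH:7]2>>O=[C:2]=[O:4].CC(=O)N(C)[C@@H]1C[CH:1]=[CH:7][CH:3]=[CH:8]1`: C1-C2 and C8-O4 are the two that break, and none is drawn as forming. The step drawn here, read from left to right, is a retro-Diels-Alder loss of carbon dioxide from the bicyclic adduct of a 2-pyrone and an alkene. The reactant, `CC(=O)N(C)[C@@H]1C[C@H:1]2[CH:7]=[CH:3][C@@H:8]1[O:4][C:2]2=O`, is a bicycle with C1 and C8 as its bridgeheads, each carrying one hydrogen. Three two-atom bridges join them. One is the ester link, C2 and O4, with C2 also bearing a carbonyl oxygen and attached to C1, and O4 attached to C8. The second is the alkene, C3 and C7, with C7 on C1 and C3 on C8. The third is a methylene on C1 and a methine carbon on C8. That methine carbon carries the amide nitrogen, which also bears a methyl group and an acetyl group. C2, O4 and the carbonyl oxygen end up as `O=[C:2]=[O:4]`, where O4-C2 rises to a double bond. In the ring, C1-C7 and C3-C8 each rise to a double bond, and C7-C3 drops to a single bond. The product ring, `CC(=O)N(C)[C@H]1[CH:8]=[CH:3][CH:7]=[CH:1]C1`, has six carbons, with C1, C7, C3 and C8 in a row. Barriers are heights above the reactant at its lowest located minimum; a solvent model enters by single points alone, on the geometries optimised in the gas phase; every barrier here is an electronic energy at B3LYP-D3(BJ)/def2-SVP. This step's barrier is 32.3 kcal/mol in the gas phase and 30.4 kcal/mol in a conductor-like polarizable continuum model of acetonitrile, a shift of -1.9 kcal/mol with the change of medium. Among the steps counted for the class, 400 in all, the barrier shifts by a median of -1.8 kcal/mol, in eight of ten steps by -2.4 kcal/mol to -0.8 kcal/mol; this step belongs to those counted and lies within that span. With a further step of the class in view, the barrier in the conductor-like model of acetonitrile is estimated as the one in the gas phase less 1.8 kcal/mol, plus or minus 1.0 kcal/mol, the farthest that the span runs from its median; no error of a continuum model is in that margin, only the spread of the shift; more than half of the median shift is margin here (1.0 kcal/mol of 1.8 kcal/mol): the direction carries to a further step, the size much less so. Worked through for this step, 32.3 kcal/mol less 1.8 kcal/mol equals 30.5 kcal/mol; computed in the conductor-like model of acetonitrile, the barrier is 30.4 kcal/mol, and that leaves 0.1 kcal/mol, inside the margin; without the 1.8 kcal/mol of the rule the gap is 1.9 kcal/mol. This step's gas-phase barrier is better taken from ωB97M-V/def2-TZVP, which on the same geometries gives 40.2 kcal/mol.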